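`CN[N:2]=[CH2:3].C[N:7](C)[CH2:1]C`

The ring of atoms to keep in view is the one at the saddle point: four atoms, C1, N2, C3 and N7, in the reaction `CN[N:2]=[CH2:3].C[N:7](C)[CH2:1]C>>CN[N:2]([CH2:3][N:7](C)C)[CH2:1]C`. The bonds that change in this step: two carbon-nitrogen bonds form, a carbon-nitrogen bond breaks and a carbon-nitrogen double bond becomes a single bond; the members of its class, steps that start from two molecules, drawn from a public data set and recomputed here, share this pattern. In the steps of one class the same bonds change and the same ones share an atom; the members have at most 10 non-hydrogen atoms.

One partner is `CN[N:2]=[CH2:3]`, the hydrazone of formaldehyde with a methyl group on its outer nitrogen. Its C3 is a methylene end, double-bonded to N2. N2 has one further neighbour, the outer nitrogen, which holds one hydrogen and the methyl group. The other partner is `C[N:7](C)[CH2:1]C`, a tertiary amine. Its N7 bears two methyl groups and an ethyl group, and C1 is the methylene carbon of that ethyl group, joined to N7 and to the ethyl group's methyl carbon. Neither molecule carries a formal charge as drawn.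

N7-C3 forms, joining the amine nitrogen to the methylene end. C1-N7 breaks, which takes the ethyl group off N7. C1-N2 forms, which puts that ethyl group on N2. C3-N2 drops to a single bond. In the product `CN[N:2]([CH2:3][N:7](C)C)[CH2:1]C`, C3 is a methylene bridge between N2 and N7. N2 now bears three substituents: the ethyl group, the bridge and the methylamino nitrogen. N7 bears the bridge and its two methyl groups.

In this class two molecules meet at the saddle point; level, geometries and harmonic frequencies: B3LYP-D3(BJ)/def2-SVP; ideal gases, 298.15 K, 1 atm each; barriers count from the separated molecules. To the electronic barrier are added the changes in zero-point energy and thermal enthalpy and the entropy term, which is minus the temperature times the change in entropy. +12.7 kcal/mol: that is the correction of this step, whose barrier is 68.3 kcal/mol in electronic energy and 81.0 kcal/mol in free energy. The entropy term alone comes to +13.0 kcal/mol: at the saddle point two molecules move as one unit, and free motion has turned into vibration. Four in five of 102 counted steps of the class show a correction from +12.0 kcal/mol to +15.1 kcal/mol, median +13.9 kcal/mol; this step's correction lies inside that range. With 13.9 kcal/mol added, the electronic barrier met the barrier in free energy within 1.9 kcal/mol in at least four of five counted steps; the same serves for a further step of the class. Here: 82.2 kcal/mol by the sum, 81.0 kcal/mol by the calculation: 1.2 kcal/mol apart, inside the margin.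

How often such an estimate holds was counted on some computed cases of the class; for further cases it may hold less often.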